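`C[C:4]1=[CH:5]C[CH:7]=[CH:8]1.O=[N+]([O-])[C:9]#[C:2]C(F)(F)F>>C[C:4]1=[CH:8][C@@H:7]2C[C@H:5]1[C:2](C(F)(F)F)=[C:9]2[N+](=O)[O-]`

`Cl[C:4]1=[CH:5]C[CH:7]=[CH:8]1.O=[N+]([O-])[C:9]#[C:2]C(F)(F)F>>O=[N+]([O-])[C:9]1=[C:2](C(F)(F)F)[C@H:5]2C[C@@H:7]1[CH:8]=[C:4]2Cl`

The pair shown is made of two reactions of a single class: each time, from left to right as drawn, a Diels-Alder reaction with an alkyne as the dienophile.

Same in both reactions: the alkyne on the left-hand side, with a nitro group on C9, a trifluoromethyl group on C2, and a triple bond between C2 and C9. Its partner on the left is in each case a five-membered carbon ring with double bonds C5-C4 and C8-C7, a single bond C4-C8, and a methylene carbon linking C5 and C7. The right-hand side is one molecule, a bridged bicycle: a six-membered ring of C5, C4, C8, C7, C9 and C2, spanned by that methylene carbon between C5 and C7.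

Two bonds are new on the right-hand side: C5-C2 forms and C7-C9 forms. No bonded pair of atoms comes apart. C5-C4 drops to a single bond, and so does C8-C7. C4-C8 rises to a double bond. C2-C9 is triple on the left-hand side and double on the right-hand side.

The one group changed is the one on C4: a methyl group in the methyl member, a chlorine atom in the chloro member. On both sides it sits on C4, itself an atom whose bonds change. C4 is directly bonded to C5, the atom that takes the new bond C5-C2. C8 stands between C4 and C7, which leaves the group further off from the new bond C7-C9.

One definition serves both members: right-hand side less left-hand side, taken between the separate, relaxed molecules of the two sides; neither the level nor the medium changes: each number is a reaction energy at B3LYP-D3(BJ)/def2-SVP in the gas phase; the four numbers rest on the structures optimised at B3LYP-D3(BJ)/def2-SVP, on which the harmonic frequencies are computed at the same level; lower means further towards the negative; at 1.0 kcal/mol or less apart, two reaction energies are too close to call; the conditions behind a free energy are an ideal gas at 1 atm for each molecule, and 298.15 K; where two molecules become one, the free motion of two is traded for vibration in one, and the entropy so lost puts the reaction energy in free energy above the electronic one.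

In electronic energy the reaction energy of the methyl member is -60.1 kcal/mol and that of the chloro member -57.5 kcal/mol: the methyl member is lower in reaction energy by 2.6 kcal/mol.

Taken in free energy, the reaction energy is -40.8 kcal/mol in the methyl member's case and -37.9 kcal/mol in the chloro member's: the methyl member is lower in reaction energy by 2.9 kcal/mol.

The chloro member's reaction energy less the methyl member's equals the energy of an exchange on paper, in which the chloro member's reaction runs forwards and the methyl member's backwards.

From electronic energy to free energy, +19.3 kcal/mol is the shift of the methyl member's reaction energy and +19.6 kcal/mol that of the chloro member's; with its sign, the difference is +2.6 kcal/mol before and +2.9 kcal/mol after the change, 0.3 kcal/mol apart.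

The count for this class covers 112 pairs built from 157 reactions: a pair's difference changes by a median of 0.4 kcal/mol, against 16.8 kcal/mol for a reaction energy alone, both as sizes; in eight pairs out of ten the change is 0.7 kcal/mol or less; ranking is possible in electronic energy for 92 pairs: in free energy the ranking comes out the same in 90, opposite in none, too close to call in 2; this pair was itself counted for the class.

If a further pair from the class is to be judged, take the difference in free energy to be its value in electronic energy: within 0.7 kcal/mol of that value eight times out of ten; the lower member stays the lower in 90 of 92 pairs that can be ranked; one reaction energy alone shifts by 16.8 kcal/mol in the median, at least double the 0.4 kcal/mol of a difference; agreement between the two settings is counted; the accuracy of the harmonic treatment is a separate matter.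

Held against that rule, this pair's difference changes by 0.3 kcal/mol, within the rule's 0.7 kcal/mol; and the methyl member keeps the lower reaction energy from electronic energy to free energy.

How often such an estimate holds was counted on some computed cases of the class; for further cases it may hold less often.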